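`CC(C)(C)/[CH:9]=[N+:4](/C)[O-:8].C1[CH:1]=[CH:6]1>>CC(C)(C)[C@@H:9]1[N:4](C)[O:8][C@H:6]2C[C@@H:1]12`

`C/[CH:9]=[N+:4](/C)[O-:8].C1[CH:1]=[CH:6]1>>C[C@@H:9]1[N:4](C)[O:8][C@H:6]2C[C@@H:1]12`

Read from left to right, both reactions drawn here are of one class: each is a 1,3-dipolar cycloaddition of a nitrone to an alkene.

What stays the same in both reactions is the alkene: cyclopropene, a three-membered ring of C1, C6 and a methylene carbon, with a double bond between C1 and C6. The core of the nitrone is shared as well. C9 is double-bonded to N4, N4 carries a methyl group and a formal positive charge, and O8 is bonded to N4 and carries a formal negative charge. The bond changes are also shared. Two bonds form: C9-C1 and O8-C6. C9-N4 drops to a single bond, and C1-C6 drops to a single bond too. As drawn, no bond breaks outright. The one group that is changed stands on C9: a tert-butyl group in the tert-butyl member, a methyl group in the methyl member. C9 is an atom that gains a bond, so the change sits directly on a reacting carbon. Each product is a bicycle: a five-membered ring of C9, N4, O8, C6 and C1, fused along C1-C6 to the three-membered ring of the alkene. Its formal charges are gone, and C9 still carries its group.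

The zero of both barriers is the separated molecules; two barriers that lie 1.0 kcal/mol or less apart count as too close to call; the kind of energy and the medium stay the same throughout: electronic energy, in the gas phase; no structure is optimised anew for either level: the geometries are those of B3LYP-D3(BJ)/def2-SVP.

For the tert-butyl member the barrier at B3LYP/def2-SVP is 15.2 kcal/mol, for the methyl member it is 11.3 kcal/mol: the two lie 3.9 kcal/mol apart, and the methyl member has the lower barrier.

At B3LYP-D3(BJ)/def2-SVP one finds a barrier of 6.4 kcal/mol for the tert-butyl member and of 4.3 kcal/mol for the methyl member; the gap is 2.1 kcal/mol, and the lower barrier is the methyl member's.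

Set against B3LYP/def2-SVP, B3LYP-D3(BJ)/def2-SVP moves the tert-butyl member's barrier by -8.8 kcal/mol and the methyl member's by -7.0 kcal/mol; taken as the methyl member's barrier less the tert-butyl member's, the gap is -3.9 kcal/mol at B3LYP/def2-SVP and -2.1 kcal/mol at B3LYP-D3(BJ)/def2-SVP, a move of 1.8 kcal/mol.

Over 211 counted pairs, made of 286 reactions of this class, barriers move by 8.6 kcal/mol in the median, gaps by 0.5 kcal/mol, each taken without its sign; in eight of ten pairs the gap moves by 1.0 kcal/mol at most; counted over the 134 pairs whose gap is called at B3LYP/def2-SVP: the same order at B3LYP-D3(BJ)/def2-SVP in 121, the other order in none, too close to call in 13; this pair is one of those counted.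

When a further pair of the class is taken up, carry the gap over from B3LYP/def2-SVP to B3LYP-D3(BJ)/def2-SVP unchanged and allow 1.0 kcal/mol, which covers eight cases of ten; the barriers themselves move at least twice as far: 8.6 kcal/mol in the median against 0.5 kcal/mol; these numbers are on the change of level alone, not on how true either level is.

Here the gap moves by 1.8 kcal/mol, which is beyond the allowance of 1.0 kcal/mol; the order of the two holds, with the methyl member the lower at B3LYP/def2-SVP as at B3LYP-D3(BJ)/def2-SVP.

How often such an estimate holds was counted on some computed cases of the class; for further cases it may hold less often.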